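Take the step as drawn and read off which groups sit on the reacting atoms: `C[C:6]1=[C:4](c2cccc(F)c2)[CH2:9][O:1][S@@:2](=O)[CH2:7]1>>C[C:6]([C:4](c1cccc(F)c1)=[CH2:9])=[CH2:7].O=[S:2]=[O:1]`. The step drawn here, read from left to right, is a retro-hetero-Diels-Alder loss of sulfur dioxide from a sultine to a diene. What is the left-hand molecule? It is the six-membered ring `C[C:6]1=[C:4](c2cccc(F)c2)[CH2:9][O:1][S@@:2](=O)[CH2:7]1`, and you walk round it as C6, C4, C9, O1, S2, C7 and back to C6. C6 and C4 share the ring's double bond. C6 carries a methyl group, and C4 carries a meta-fluorophenyl ring. C9 and C7 are both methylene carbons: C9 is tied to the ring oxygen O1, and C7 is tied to the sulfur S2. S2 bears one further oxygen outside the ring, doubly bonded, and it is drawn with a defined configuration. And what stands on the right? You find two separate molecules: the open-chain diene `[CH2:7]=[C:6](C)[C:4](=[CH2:9])c1cccc(F)c1` and sulfur dioxide, `O=[S:2]=[O:1]`. Which bonds are gone? C7-S2 breaks, and C9-O1 breaks. Those two cuts free the O1-S2 unit with its outer oxygen as one molecule. Which bonds are new? No atoms that were apart become bonded; the change on the product side lies in bonds already present. C7-C6 rises to a double bond, and C4-C9 rises to a double bond. C6-C4 drops to a single bond and links the two alkene units of the diene, with C7 and C9 as its methylene ends. O1-S2 rises to a double bond. Both levels are run on one set of geometries, from B3LYP-D3(BJ)/def2-SVP; a reaction energy is the difference between the separate, relaxed molecules of the two sides; electronic energies in the gas phase are used throughout. For this step the calculation gives a reaction energy of 16.7 kcal/mol at B3LYP-D3(BJ)/def2-SVP and of 10.3 kcal/mol at ωB97M-V/def2-TZVP: the reaction energy shifts by -6.4 kcal/mol. Within the class, over 326 counted steps, the median shift is -5.8 kcal/mol, with eight of ten between -6.9 kcal/mol and -4.1 kcal/mol; this step is among those counted and lies inside that span. With a further step of this class in hand, the reaction energy at ωB97M-V/def2-TZVP is estimated as the one at B3LYP-D3(BJ)/def2-SVP less 5.8 kcal/mol, allowing 1.7 kcal/mol, as far as that span reaches from the median; it is the shift's spread that the margin measures: how near either level comes to the true value is another matter. Applied to this step, the rule turns 16.7 kcal/mol into 10.9 kcal/mol (less 5.8 kcal/mol); the value computed at ωB97M-V/def2-TZVP is 10.3 kcal/mol; the difference, 0.6 kcal/mol, is inside the margin.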